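Notes on this step, drawing first: `CC[c:9]1o[cH:7][cH:5][cH:3]1.c1cc(C[CH:6]=[O:1])co1>>CC[C@:9]12O[C@H:7]([CH:5]=[CH:3]1)[C@H:6](Cc1ccoc1)[O:1]2`. C9 carries the ethyl group and sits beside the ring oxygen. C7, on the other side of that oxygen, carries only hydrogen. C6 is the aldehyde carbon, double-bonded to O1, and it carries a methylene linked to a second furan ring. As drawn, from left to right, this step is a hetero-Diels-Alder reaction of a diene with a heterodienophile. C7-C6 and C9-O1 are the new bonds. C5-C3 rises to a double bond, while C7-C5, C3-C9 and C6-O1 each drop to a single bond. The transition state is endo, and its reacting atoms form a ring of six atoms.

How hard should this be? The forecaster reasoned that an unactivated aldehyde makes a poor dienophile. It reasoned that the furan should be a reluctant diene because it must give up the stabilization of its ring. The forecaster judged the carbonyl pi bond to be strong. These costs should show in the barrier. For the overall energy the forecaster thought that the product trades that ring stabilization and a carbonyl pi bond for two sigma bonds in a bicyclic frame. It concluded that the losses would largely cancel the gain. It expected the step to end below the separated molecules in energy.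

Now the numbers. For everything that comes next, unless something else is named, barriers are counted from the separated molecules and given in electronic energy, in the gas phase, at ωB97M-V/def2-TZVP//B3LYP-D3(BJ)/def2-SVP. The calculation gives a barrier that comes to 20.5 kcal/mol above the separated molecules, in electronic energy at ωB97M-V/def2-TZVP//B3LYP-D3(BJ)/def2-SVP in the gas phase. The blind forecast of 26.0 kcal/mol for the barrier in electronic energy above the separated molecules at ωB97M-V/def2-TZVP//B3LYP-D3(BJ)/def2-SVP in the gas phase came out 5.5 kcal/mol too high.

That count starts from the separated molecules. A second zero is the complex of the two partners, which gives a barrier that comes to 25.3 kcal/mol above the complex of the two partners, in electronic energy at ωB97M-V/def2-TZVP//B3LYP-D3(BJ)/def2-SVP in the gas phase. Counted from the complex of the two partners the barrier in electronic energy at B3LYP-D3(BJ)/def2-SVP in the gas phase is 7.4 kcal/mol higher than counted from the separated molecules. The depth of the complex is no sharp number here: in a double-zeta basis close partners borrow each other's basis functions, and that lowers both the complex and the transition state by a few kcal/mol against the separated molecules.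

Next question: what does the method do when the structures stay fixed? Here one set of structures, the saddle point and the minima on both sides as optimised at B3LYP-D3(BJ)/def2-SVP, gives a barrier in electronic energy above the separated molecules in the gas phase of 19.0 kcal/mol at B3LYP-D3(BJ)/def2-SVP, 17.5 kcal/mol at B3LYP-D3(BJ)/6-31G(d), 21.5 kcal/mol at ωB97X-D/6-311+G(d,p), 23.2 kcal/mol at ωB97X-D/def2-TZVP and 20.5 kcal/mol at ωB97M-V/def2-TZVP. Now the shifts against the geometry's own level. First, in electronic energy in the gas phase, the change from B3LYP-D3(BJ)/def2-SVP to B3LYP-D3(BJ)/6-31G(d)//B3LYP-D3(BJ)/def2-SVP lowers the barrier, counted from the separated molecules, by 1.5 kcal/mol. Then, with the same reference, in electronic energy in the gas phase, the change from B3LYP-D3(BJ)/def2-SVP to ωB97X-D/6-311+G(d,p)//B3LYP-D3(BJ)/def2-SVP raises the barrier, counted from the separated molecules, by 2.5 kcal/mol. The third entry for my notes: in electronic energy in the gas phase, the change from B3LYP-D3(BJ)/def2-SVP to ωB97X-D/def2-TZVP//B3LYP-D3(BJ)/def2-SVP raises the barrier, counted from the separated molecules, by 4.2 kcal/mol.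

Continuum solvent comes last. For the polar medium, going from the gas phase to a conductor-like polarizable continuum model of acetonitrile at B3LYP-D3(BJ)/def2-SVP, in electronic energy, moves the barrier, counted from the separated molecules, by 0.3 kcal/mol: the two values count as about the same; and going from the gas phase to the SMD (solvation model based on density) continuum model of acetonitrile at B3LYP-D3(BJ)/def2-SVP, in electronic energy, moves the barrier, counted from the separated molecules, by 0.6 kcal/mol: the two values count as about the same. For the other medium, going from the gas phase to a conductor-like polarizable continuum model of toluene at B3LYP-D3(BJ)/def2-SVP, in electronic energy, moves the barrier, counted from the separated molecules, by 0.2 kcal/mol: the two values count as about the same; and going from the gas phase to the SMD (solvation model based on density) continuum model of toluene at B3LYP-D3(BJ)/def2-SVP, in electronic energy, moves the barrier, counted from the separated molecules, by 0.8 kcal/mol: the two values count as about the same.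

Where does the step lead? The step closes with a -1.6 kcal/mol reaction energy between the separate, relaxed molecules of the two sides, in electronic energy at ωB97M-V/def2-TZVP//B3LYP-D3(BJ)/def2-SVP in the gas phase. The path carries a 3.2 kcal/mol reaction energy between the minima at the two ends of the path, in electronic energy at ωB97M-V/def2-TZVP//B3LYP-D3(BJ)/def2-SVP in the gas phase. The path also carries a 10.1 kcal/mol reaction energy between the minima at the two ends of the path, in electronic energy at B3LYP-D3(BJ)/def2-SVP in the gas phase. On the overall energy, the blind forecast of -4.0 kcal/mol for the reaction energy in electronic energy between the separate, relaxed molecules of the two sides at ωB97M-V/def2-TZVP//B3LYP-D3(BJ)/def2-SVP in the gas phase came out 2.4 kcal/mol too low.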